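Question: what does this step join, and how do its two sides differ?

The groups at the reacting atoms can be read off the drawing `[CH:5]#[N+:8][S-:4].c1cncc([C:3]2=[CH:7]CCC2)c1>>c1cncc([C@:3]23CCC[C@H:7]2[S:4][N:8]=[CH:5]3)c1`. As drawn, from left to right, this step is a 1,3-dipolar cycloaddition of a nitrile sulfide to an alkene.

The left side holds two molecules. The nitrile sulfide `[CH:5]#[N+:8][S-:4]` is a chain of three heavy atoms: C5 carries one hydrogen and a triple bond to N8, and N8 is bonded to S4. Its formal charges are plus on N8 and minus on S4. The alkene `[CH:7]1=[C:3](c2cccnc2)CCC1` is a cyclopentene with its double bond between C3 and C7. C3 carries a pyridine ring, attached through a ring carbon that is separated from the ring nitrogen by one carbon, and C7 carries one hydrogen.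

The right side holds one molecule, `[CH:5]1=[N:8][S:4][C@@H:7]2CCC[C@:3]12c1cccnc1`, with two five-membered rings fused along a shared bond. Two bonds form: C5-C3 joins the carbon end of the chain to the carbon bearing the pyridine ring, and S4-C7 joins the sulfur end to the carbon bearing the hydrogen. C3-C7 drops to a single bond and is the bond that the two rings share. C5-N8, drawn triple on the left, is drawn double on the right. N8 and S4 carry no formal charge in the product, where C3 and C7 are both drawn as stereocentres.

The level is B3LYP-D3(BJ)/def2-SVP in the gas phase, for geometries and harmonic frequencies too; the two reaction energies told here are taken between the separate, relaxed molecules of the two sides, as the product side's energy less the reactant side's; throughout this class two molecules become one; 298.15 K, every species an ideal gas at 1 atm. The correction of this step is +17.2 kcal/mol: its reaction energy is -43.9 kcal/mol in electronic energy and -26.7 kcal/mol in free energy. Two molecules end as one, so free motion has turned into vibration: the entropy term alone comes to +14.1 kcal/mol; zero-point energy and thermal enthalpy make up the other +3.1 kcal/mol of the correction. Leaving the class aside and counting all 22,021 computed steps in which two molecules become one, none larger than 28 non-hydrogen atoms, the correction has a median of +18.1 kcal/mol, and four in five lie between +16.1 kcal/mol and +19.7 kcal/mol; without a class to go by, the estimate is the electronic reaction energy plus 18.1 kcal/mol, give or take 2.0 kcal/mol. That margin comes from the classes counted, most of them cycloadditions, and does not hold for every class: many steps that join two molecules add only about 15 kcal/mol. Within the class, over 792 counted steps, the correction has its median at +17.5 kcal/mol; +16.2 kcal/mol to +18.8 kcal/mol holds four of five; this step's own correction lies inside that range. To estimate the reaction energy in free energy of a further step of this class, add 17.5 kcal/mol to its electronic reaction energy and allow 1.3 kcal/mol, that range's farthest reach from its median; it is the correction's spread that the margin measures: how accurate the reaction energy is at this level is another matter. This step by the coarser rule: -25.8 kcal/mol, against -26.7 kcal/mol from the calculation, a gap of 0.9 kcal/mol, inside that rule's margin of 2.0 kcal/mol. Worked with the class's median, -43.9 kcal/mol plus 17.5 kcal/mol comes to -26.4 kcal/mol, 0.3 kcal/mol from the computed -26.7 kcal/mol, inside the class's margin of 1.3 kcal/mol; on this step the class's rule is the closer of the two. This step's electronic reaction energy is better taken from ωB97M-V/def2-TZVP, which on the same geometries gives -51.8 kcal/mol.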